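Two bonds change at the metal in this step, drawn here: `[Pd+:3]<-1([C@@H:6]([CH2:1]c2ccc(F)c(Cl)c2[C@H](C)Oc2ccnc(c2)C2CC2)C(OC)=O)<-[P:2](c2ccccc2)(CC[P:4]1(c1ccccc1)c1ccccc1)c1ccccc1>>[PdH+:3]<-1<-2(<-[CH:1](c3ccc(F)c(Cl)c3[C@@H](Oc3ccnc(C4CC4)c3)C)=[CH:6]2C(OC)=O)<-[P:4](c2ccccc2)(c2ccccc2)CC[P:2]1(c1ccccc1)c1ccccc1`. In the drawing Pd3-H1 forms while C1-H1 breaks; C1 joins Pd3 as part of the bound alkene. In kind, the step is a beta-hydride elimination at cationic palladium. The ligands on Pd3 at the start include bis(diphenylphosphino)ethane. C6 carries a methyl ester, and C1 an aryl ring bearing fluorine, chlorine and an ether arm that ends in a pyridine with a cyclopropyl ring. It is not drawn, but at the start H1 and C1 are already held by Pd3, an agostic contact. Both geometries and energies were obtained with a neural network potential named OrbMol v2.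

The forecaster was given the drawing, the kind of step and a note on the starting form, and no number; from these it pictured a cationic square plane in which the chelating diphosphine held two sites, C6 sat opposite P4, and the stretched C1-H1 bond filled the fourth site. With H1 already near Pd3, it reasoned that only a rotation-free slide of that hydrogen onto the metal was needed, with C1 moving into a side-on hold, and that so little reorganisation promised a small barrier. It weighed the positive charge next, which made the metal hungry for electrons and favoured donation from the C1-H1 bond, but which also stabilised the start. The ester on C6, it thought, strengthened the Pd3-C6 bond and withdrew density, leaving an electron-poor alkene that was a weaker donor to the cation, while the aryl ring on C1, with its ortho substituent and bulky ether arm, crowded that alkene against the phenyl groups on phosphorus. Conjugation of the new double bond with aryl and ester, in its view, paid back only part of this cost. Placing H1 opposite P2 set two strong donors in competition across the metal, and it therefore judged the hydride-alkene complex to lie uphill, with a barrier only a little above that end point. An uphill step implied a late saddle point, it concluded, with Pd3-H1 almost a full hydride bond and C1-H1 largely broken.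

OrbMol v2 approximates ωB97M-V/def2-TZVPD; a small network taught at that level on like steps corrected its electronic energies. The complex is a cation with one charge, taken without a counterion. The scale is gas-phase electronic energy, from the starting minimum. The step climbs over a barrier of 4.0 kcal/mol. The barrier belongs to one starting conformer. The guess for the barrier, 7.0 kcal/mol, lay 3.0 kcal/mol too high. The end lies 2.9 kcal/mol above the start. On end minus start the forecaster said 5.0 kcal/mol, which is 2.1 kcal/mol too high. In one direction, forward or back, the barrier lies near the method's error. Zero-point energy is missing from the electronic energies, and a hydrogen moves in this step.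

The migrating hydrogen gives the first geometric reading. C1-H1 is 1.23 Å at the outset and 1.72 Å at the top. The guess for C1-H1 at the transition state, 1.50 Å, lay 0.22 Å too short. Pd3-H1 is 1.58 Å at the top and 1.57 Å at the finish. For Pd3-H1 at the saddle point the forecast came to 1.62 Å, 0.04 Å too long. The two carbons of the new alkene follow, beginning with their contacts to the metal. Pd3-C1 is 2.29 Å at the outset and 2.28 Å at the top. Pd3-C6 moves from 2.07 Å at the outset to 2.17 Å at the top and to 2.26 Å at the finish. C6-C1 runs from 1.49 Å at the outset to 1.41 Å at the top and to 1.38 Å at the finish. The chelate answers at both phosphorus atoms. At the top Pd3-P2 stands at 2.33 Å; it is 2.26 Å at the outset and 2.36 Å at the finish. Pd3-P4 passes from 2.31 Å through 2.27 Å at the top to 2.23 Å. The remaining matter is the arrangement around Pd3. At the start C6 stands across Pd3 from P4, at the end the former H1 from P2, and no rearranged form was computed. The aryl ring on C1 and the ester on C6 remain in place on the alkene. At the end the two groups on the bound alkene stand on one side of the double bond.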